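`COC[C:5]1=[CH:9][O:4][C:7]1(C)C`

Student: What does the group on C5 do to the ring opening `COC[C:5]1=[CH:9][O:4][C:7]1(C)C>>COC[C:5]([CH:9]=[O:4])=[C:7](C)C` when its methoxymethyl group is exchanged for the propanoyl group of `CCC(=O)[C:5]1=[CH:9][O:4][C:7]1(C)C>>CCC(=O)[C:5]([CH:9]=[O:4])=[C:7](C)C`?

Tutor: Start with the bonds. O4-C7 breaks, and no new bond joins atoms that were apart. The atoms left in the chain reorganise: O4-C9 rises to a double bond, C5-C7 rises to a double bond, and C9-C5 drops to a single bond.

Now the change. The varied group hangs on C5, and nothing else differs between the two molecules. C5 is bonded to C7, so the group stands next to the breaking bond, at the carbon end of it. C5 is also an end of C5-C7 and of C9-C5.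

That leaves three things open. How high is the barrier for each member? Where on the path does each transition state sit? What charge do O4 and C7 carry there?

The setting, unless another is named: electronic energy, ωB97M-V/def2-TZVP//B3LYP-D3(BJ)/def2-SVP, the gas phase, with a barrier measured from the reactant at its lowest located minimum. Set side by side, going from the propanoyl member to the methoxymethyl member raises the barrier in electronic energy above the reactant at its lowest located minimum at ωB97M-V/def2-TZVP//B3LYP-D3(BJ)/def2-SVP in the gas phase by 4.1 kcal/mol, from 23.5 kcal/mol to 27.6 kcal/mol.

Now look at each transition state. By bond order is meant the Wiberg bond order in the IAO basis, by charge the IAO charge, at B3LYP-D3(BJ)/def2-SVP. The transition state of the propanoyl member is late, and the transition state of the methoxymethyl member is central.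

The bond to ask about is O4-C7, the one that breaks, and each of its ends carries a charge. At the oxygen end, the charge on O4 at the transition state of the propanoyl member, -0.45 e, is more positive than that at the transition state of the methoxymethyl member, -0.48 e. At the carbon end, the charge on C7 at the transition state of the propanoyl member, 0.31 e, is more positive than that at the transition state of the methoxymethyl member, 0.28 e.

Where does the step end? It ends at the open products, `COC[C:5]([CH:9]=[O:4])=[C:7](C)C` and `CCC(=O)[C:5]([CH:9]=[O:4])=[C:7](C)C`, each with an aldehyde group at C9 and a double bond C5-C7. For the step as a whole, the reaction energy in electronic energy between the reactant and the product, each at its lowest located minimum at ωB97M-V/def2-TZVP//B3LYP-D3(BJ)/def2-SVP in the gas phase for the propanoyl member, -12.9 kcal/mol, is higher than that for the methoxymethyl member, -19.4 kcal/mol.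

Finally, the level of the geometries has its own barriers: the barrier in electronic energy above the reactant at its lowest located minimum at B3LYP-D3(BJ)/def2-SVP in the gas phase for the propanoyl member, 19.7 kcal/mol, is lower than that for the methoxymethyl member, 23.6 kcal/mol.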